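Look at the two molecules as drawn before you think about any energy. In `COC(=O)[C:2]#[N+:3][N-:9]C` the carbon C2 bears a methyl ester group, N3 next to it carries the formal positive charge, and N9 carries the formal negative charge and a methyl group. In `CO[C:5]#[CH:8]` the carbon C5 bears a methoxy group and C8 bears only a hydrogen. What has to happen? C2-C5 forms and N9-C8 forms, and the outcome is the five-membered ring of `COC(=O)c1nn(C)cc1OC`.

How high would you put the climb from the structures alone? The forecaster reasoned that the ester makes C2 the electrophilic end of its molecule and that the methoxy group makes C8 the nucleophilic end of the alkyne. It reasoned that the pairing asked about here joins the ends the other way round, so the barrier should be raised. The forecaster thought that the small partners and a very reactive charge-separated molecule would keep that barrier in check. For the reaction energy, the forecaster argued that two energetic multiple-bond systems become a ring with two new strong single bonds, so a large release of energy was expected.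

Now you need a convention: barriers are counted from the separated molecules; unless something else is named they are given in electronic energy, in the gas phase, at ωB97M-V/def2-TZVP//B3LYP-D3(BJ)/def2-SVP. With that fixed, the saddle point stands at a barrier of 9.5 kcal/mol in electronic energy above the separated molecules at ωB97M-V/def2-TZVP//B3LYP-D3(BJ)/def2-SVP in the gas phase. On the height of the climb, the blind forecast of 13.0 kcal/mol for the barrier in electronic energy above the separated molecules at ωB97M-V/def2-TZVP//B3LYP-D3(BJ)/def2-SVP in the gas phase was 3.5 kcal/mol too high. The product side lies at a -117.5 kcal/mol reaction energy in electronic energy between the separate, relaxed molecules of the two sides at ωB97M-V/def2-TZVP//B3LYP-D3(BJ)/def2-SVP in the gas phase. The blind forecast of -76.0 kcal/mol for the reaction energy in electronic energy between the separate, relaxed molecules of the two sides at ωB97M-V/def2-TZVP//B3LYP-D3(BJ)/def2-SVP in the gas phase was 41.5 kcal/mol too high.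

What does the same saddle point give in other kinds of energy? Take the zero-point term to begin with: going from electronic energy to electronic energy with zero-point energy at B3LYP-D3(BJ)/def2-SVP in the gas phase moves the barrier, counted from the separated molecules, by 0.4 kcal/mol, which counts as about the same. The enthalpy of activation is the difference in heat content between the saddle point and the starting molecules, thermal terms included. Here going from electronic energy to enthalpy at B3LYP-D3(BJ)/def2-SVP in the gas phase moves the barrier, counted from the separated molecules, by 0.1 kcal/mol, which counts as about the same. Next you meet a barrier of 21.9 kcal/mol in free energy (harmonic, 1 atm) above the separated molecules at ωB97M-V/def2-TZVP//B3LYP-D3(BJ)/def2-SVP in the gas phase. Treat the low modes differently and you have a barrier of 22.6 kcal/mol in free energy (low modes after Grimme, 1 atm) above the separated molecules at ωB97M-V/def2-TZVP//B3LYP-D3(BJ)/def2-SVP in the gas phase. Change the standard state as well and you read a barrier of 20.7 kcal/mol in free energy (low modes after Grimme, 1 M) above the separated molecules at ωB97M-V/def2-TZVP//B3LYP-D3(BJ)/def2-SVP in the gas phase.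

And other levels? Keep the structures fixed: on the geometries optimised at B3LYP-D3(BJ)/def2-SVP, the saddle point's and those of the minima on both sides, the barrier in electronic energy above the separated molecules in the gas phase comes to 5.9 kcal/mol at B3LYP-D3(BJ)/def2-SVP, 8.6 kcal/mol at B3LYP-D3(BJ)/def2-TZVP, 10.3 kcal/mol at ωB97X-D/6-311+G(d,p), 11.8 kcal/mol at ωB97X-D/def2-TZVP and 9.5 kcal/mol at ωB97M-V/def2-TZVP. Last, the surroundings: going from the gas phase to the SMD (solvation model based on density) continuum model of toluene at B3LYP-D3(BJ)/def2-SVP, in electronic energy, moves the barrier, counted from the separated molecules, by 0.7 kcal/mol, which counts as about the same, and going from the gas phase to the SMD (solvation model based on density) continuum model of acetonitrile at B3LYP-D3(BJ)/def2-SVP, in electronic energy, raises the barrier, counted from the separated molecules, by 1.3 kcal/mol.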